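`[C@@H]1([OH:4])C=CC(O[C@H]1/C=C/c1ccccc1)=O.Cn1cc[n+:2](c1)[C:8](C)=O.C(C)([O-:9])=O`

The bonds at issue are O4-C8, H4-O9, C8-N2 and O4-H4, in this reaction: `[C@@H]1([OH:4])C=CC(O[C@H]1/C=C/c1ccccc1)=O.Cn1cc[n+:2](c1)[C:8](C)=O.C(C)([O-:9])=O>>C(/c1ccccc1)=C\[C@H]1[C@@H](C=CC(O1)=O)[O:4][C:8](C)=O.[OH:9]C(=O)C.n1(C)cc[n:2]c1`. O4-C8 and H4-O9 form, and C8-N2 and O4-H4 break. As drawn, the step is an acyl transfer from an acyl imidazolium ion to an alcohol, with a carboxylate taking the proton.

Take the substrate. It has a six-membered ring with a ring oxygen, a carbonyl carbon bonded to that oxygen, and one carbon-carbon double bond. O4 is the oxygen of the hydroxyl group on a ring carbon, and H4 is the hydrogen on O4. The ring carbon next door bears the ring oxygen and a side chain with a carbon-carbon double bond that ends in a phenyl ring.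

Now the acetyl methylimidazolium. C8 is the carbonyl carbon of the acetyl group: it bears a methyl group and a carbonyl oxygen, and it is bonded to N2 of the imidazolium ring, where the formal positive charge is drawn. The acetate brings O9, which carries the formal negative charge. Three partners meet in this one step: O4 has to take C8 from N2 and give H4 to O9.

Here, GFN2-xTB provided the bond orders, of Wiberg's kind. With that in hand, the questions for the transition state are plain. At C8, how much of O4-C8 has formed, and how much of C8-N2 is left? At H4, how far has O4-H4 given way to H4-O9? Do the two centres show the same degree of change?

For a yardstick, the two bonds to break measure a C8-N2 distance of 1.46 Å at the reactant end and an O4-H4 distance of 1.00 Å in the path's first minimum. The four bonds in question measure O4-C8 at 2.09 Å and H4-O9 at 1.25 Å and C8-N2 at 1.50 Å and O4-H4 at 1.17 Å in the transition structure. C8 carries an O4-C8 bond order of 0.24 and a C8-N2 bond order of 0.85. H4 carries an O4-H4 bond order of 0.45 and an H4-O9 bond order of 0.38. For the yardstick on the other side, the two new bonds measure an O4-C8 distance of 1.35 Å at the end of the path and an H4-O9 distance of 1.01 Å at the product end of the path.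

How high is the barrier, and where does the step finish?

The neural network potential OrbMol v2 yielded the structures and energies. The potential aims to copy ωB97M-V with def2-TZVPD. Every electronic energy includes a correction from a small network trained on like steps at the potential's target DFT level. Barriers are counted from the minimum on the reactant side, as gas-phase electronic energy; at the start of the path the molecules form a single complex. The calculation puts this step at a barrier that comes to 3.2 kcal/mol. The overall change carries a reaction energy that comes to -29.5 kcal/mol, between the path's two minima, with the products together as one complex. The start is one located arrangement of the partners, in one conformer, which need not be the lowest. The electronic energies include no zero-point energy, while a hydrogen moves in this step. The drawing leaves out a hydrogen bond from the former H4 to N2, present at the end. At the end of this path the imidazole has left the carbon; a shallow tetrahedral adduct on the way is not ruled out at the reference level.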